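The bonds to be made and broken are read from the drawn reaction `O=[C:6]=[CH:5]Cl.Fc1cc(F)cc([CH:9]=[O:8])c1>>O=[C:6]1[C@H:5](Cl)[C@@H:9](c2cc(F)cc(F)c2)[O:8]1`: C5-C9 forms, C6-O8 forms, and the double bonds C5-C6 and C9-O8 each drop to a single bond. As drawn, from left to right, this step is a [2+2] cycloaddition of a ketene with a carbonyl compound to a beta-lactone. The ketene here is chloroketene, `O=[C:6]=[CH:5]Cl`, a chain that runs from the chlorine-bearing C5 through C6 to a terminal oxygen atom. The carbonyl compound is a difluorobenzaldehyde, `Fc1cc(F)cc([CH:9]=[O:8])c1`, in which the aldehyde carbon C9 is attached to a benzene ring with two fluorine atoms, both meta to C9. The right-hand side is one molecule, the beta-lactone `O=[C:6]1[C@H:5](Cl)[C@@H:9](c2cc(F)cc(F)c2)[O:8]1`. This product holds a four-membered ring of three carbon atoms and one oxygen atom. The aldehyde oxygen O8 has become the ring oxygen of the lactone, and C6 has become its carbonyl carbon, with the terminal oxygen atom of the ketene as the carbonyl oxygen outside the ring. The chlorine atom stands on the ring carbon C5 and the difluorophenyl group on the ring carbon C9. C5 and C9 are stereocentres in the product, each drawn with a defined configuration. The geometries, the harmonic frequencies and the energies all come from one level, B3LYP-D3(BJ)/def2-SVP in the gas phase; the class is one in which two molecules become one; both reaction energies are taken between the separate, relaxed molecules of the two sides, the reactant side's energy being taken off the product side's. This step has an electronic reaction energy of -33.4 kcal/mol; with zero-point energy it stands at -29.2 kcal/mol: a correction of +4.2 kcal/mol. Every vibration keeps some energy even at absolute zero, its zero-point energy; where two molecules join, part of their translation and rotation turns into new vibrations, which add to the product side's zero-point energy. Over all 22,029 computed steps in which two molecules become one, whatever their class, none larger than 28 non-hydrogen atoms, around a median of +4.5 kcal/mol, four in five of the corrections lie from +3.4 kcal/mol to +5.6 kcal/mol; so a step of no known class is estimated by its electronic reaction energy plus 4.5 kcal/mol, with 1.1 kcal/mol as the margin. That margin comes from the classes counted, most of them cycloadditions, and holds less often outside them. +4.8 kcal/mol is the median correction of 383 counted steps of this one class; four in five of them lie from +4.2 kcal/mol to +5.2 kcal/mol; this step's own correction lies at the lower end of that range. With the class known, add 4.8 kcal/mol to a further step's electronic reaction energy to get the one with zero-point energy, with a margin of 0.6 kcal/mol (how far that range reaches from its median); the two margins come from how far the corrections scatter; the error of the level itself is in neither. For this step the coarser estimate is -28.9 kcal/mol, the computed value -29.2 kcal/mol: 0.3 kcal/mol away, inside the coarser rule's margin of 1.1 kcal/mol. Worked with the class's median, -33.4 kcal/mol plus 4.8 kcal/mol comes to -28.6 kcal/mol, 0.6 kcal/mol from the computed -29.2 kcal/mol, inside the class's margin of 0.6 kcal/mol; here the coarser rule comes nearer.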